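`CC(C)Oc1c[cH:13][cH:3][cH:8][c:4]1[O:12][CH2:10][CH:1]=[CH2:9]>>CC(C)OC1=C[CH:13]=[CH:3][C@H:8]([CH2:9][CH:1]=[CH2:10])[C:4]1=[O:12]`

`COC[c:5]1[c:4]([O:12][CH2:10][CH:1]=[CH2:9])[cH:8][cH:3][cH:13][cH:6]1>>COC[C:5]1=[CH:6][CH:13]=[CH:3][C@@H:8]([CH2:9][CH:1]=[CH2:10])[C:4]1=[O:12]`

Read from left to right, both reactions drawn here are of one class: each is a Claisen-type [3,3]-sigmatropic rearrangement of an allyl vinyl or allyl aryl ether, sulfide or amine.

What stays the same in both reactions is the allyl ether: a benzene ring carries the oxygen O12 on C4, and O12 holds an allyl chain running C10, C1, C9, with its double bond between C1 and C9. C8 is the ring neighbour of C4 that carries a hydrogen. In both reactions the C8-C9 bond forms and the O12-C10 bond breaks. C4-O12 rises to a double bond, C8-C4 drops to a single bond, C1-C9 drops to a single bond and C10-C1 rises to a double bond. In the ring, C8-C3 drops to a single bond and C3-C13 rises to a double bond. The one change sits on the other ring neighbour of C4. The isopropoxy member has an isopropoxy group there, joined through its oxygen. The methoxymethyl member has a methoxymethyl group there, joined through its methylene carbon, on the ring atom labelled C5. Either way the group stands next to a reacting atom, C4. Each product is a six-membered ring ketone with its carbonyl at C4 and two ring double bonds, and C8 carries a hydrogen and the allyl chain.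

Either member's barrier starts from the reactant at its lowest located minimum; two barriers that lie 1.0 kcal/mol or less apart count as too close to call; the kind of energy and the medium stay the same throughout: electronic energy, in the gas phase; no structure is optimised anew for either level: the geometries are those of B3LYP-D3(BJ)/def2-SVP.

For the isopropoxy member the barrier at B3LYP/def2-SVP is 36.5 kcal/mol, for the methoxymethyl member it is 38.1 kcal/mol; the gap is 1.6 kcal/mol, and the lower barrier is the isopropoxy member's.

The isopropoxy member comes to a barrier of 31.9 kcal/mol at B3LYP-D3(BJ)/def2-SVP, the methoxymethyl member to one of 33.4 kcal/mol: the two lie 1.5 kcal/mol apart, and the isopropoxy member has the lower barrier.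

The barriers move by -4.6 kcal/mol for the isopropoxy member and by -4.7 kcal/mol for the methoxymethyl member between B3LYP/def2-SVP and B3LYP-D3(BJ)/def2-SVP; the methoxymethyl member's barrier less the isopropoxy member's makes a gap of +1.6 kcal/mol before the change and of +1.5 kcal/mol after, a move of 0.1 kcal/mol.

With 1,500 pairs of 1,538 reactions of this class counted, a gap moves by 0.5 kcal/mol in the median where a barrier moves by 3.3 kcal/mol (sizes alone), and by 1.0 kcal/mol or less in eight pairs of ten; among the 877 pairs with a called gap at B3LYP/def2-SVP the order is the same at B3LYP-D3(BJ)/def2-SVP for 732, the other way round for none and too close to call for 145; this pair is one of those counted.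

Where a further pair of the class comes in, take the gap at B3LYP/def2-SVP as the estimate of the gap at B3LYP-D3(BJ)/def2-SVP, usually to within 1.0 kcal/mol; against a gap's 0.5 kcal/mol, a barrier's own median move is 3.3 kcal/mol: twice as much or more; how true either level is lies outside these numbers.

Worked on this pair: a move of 0.1 kcal/mol, within the allowance of 1.0 kcal/mol; the pair's order holds: the isopropoxy member has the lower barrier at B3LYP/def2-SVP and at B3LYP-D3(BJ)/def2-SVP.

How often such an estimate holds was counted on some computed cases of the class; for further cases it may hold less often.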